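The bonds to be made and broken are named by the atom labels in `Clc1cccc([C:1](=[S:6])[O:2][c:8]2ccccc2)c1>>Clc1cccc([C:1]([S:6][c:8]2ccccc2)=[O:2])c1`. The step drawn here, read from left to right, is a 1,3 shift of an aryl group from oxygen to sulfur in O-aryl thiono compounds. C8-S6 is the new bond on the product side, and C8-O2 is gone from that side. The reactant is a thionoester of meta-chlorobenzoic acid, the one in which oxygen bears the phenyl group. Its C1 is a thiocarbonyl carbon with three partners: a double bond to S6, a single bond to O2, and a single bond to a benzene ring. That ring carries a chlorine atom meta to the ring carbon bound to C1. S6 is bound to C1 alone in the reactant, and O2 bridges C1 and C8. C8 is a ring carbon of a phenyl group with no substituent; it bears no hydrogen, and both of its ring neighbours carry one. The product is the thioester of the same acid, the one in which sulfur bears the phenyl group. C8 passes from O2 to S6, and S6 now bridges C1 and C8. O2 rises to a double bond with C1, as a carbonyl oxygen bound to C1 alone, and C1-S6 drops to a single bond. Reactant and product are neutral isomers, and neither side carries a formal charge on any atom. All energies are electronic energies in the gas phase; the two levels differ in how the energy is computed, not in the structures: the geometries are those of B3LYP-D3(BJ)/def2-SVP; a reaction energy is the difference between the reactant and the product, each at its lowest located minimum. From B3LYP-D3(BJ)/def2-SVP to ωB97M-V/def2-TZVP this step's reaction energy goes from -9.1 kcal/mol to -10.9 kcal/mol: a shift of -1.8 kcal/mol. Over 253 counted steps of this class, the same change of level shifts the reaction energy by -1.4 kcal/mol in the median, by -1.9 kcal/mol to -1.0 kcal/mol in eight of ten; this step, one of those counted, lies inside that span. For a further step in this class, take 1.4 kcal/mol off its reaction energy at B3LYP-D3(BJ)/def2-SVP to estimate the one at ωB97M-V/def2-TZVP, allowing 0.5 kcal/mol, as far as that span reaches from the median; what the margin covers is the shift's spread among the counted steps, not the error of either level. Applied to this step, the rule turns -9.1 kcal/mol into -10.5 kcal/mol (less 1.4 kcal/mol); at ωB97M-V/def2-TZVP the calculation gives -10.9 kcal/mol, 0.4 kcal/mol away, inside the margin; the rule aside, 1.8 kcal/mol separates the value at B3LYP-D3(BJ)/def2-SVP from the value at ωB97M-V/def2-TZVP.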